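A: Start from the drawings, `C[n:8]1c[cH:7][cH:4][cH:1]1>>C[N:8]1C=[C-:7][CH2:4][CH+:1]1` and `C[n:8]1c[cH:7][cH:4][c:1]1O>>C[N:8]1C=[C-:7][CH2:4][C+:1]1O`. Both reactants are five-membered rings with a methyl group on N8. H7 sits on C7, and C4 is the ring neighbour of C7. C1 is joined to C4 on one side and to N8 on the other.

B: And the one change?

A: It sits on C1. The hydrogen member has `C[n:8]1c[cH:7][cH:4][cH:1]1`, with only a hydrogen there, and the hydroxy member has `C[n:8]1c[cH:7][cH:4][c:1]1O`, with a hydroxy group there. C1 takes part in neither bond to H7, but it stands next to C4, and in the drawn products it carries the formal positive charge while C7 carries the negative one.

B: What happens to H7?

A: C7-H7 breaks and C4-H7 forms, in the same step.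

B: What would one say from the structures alone?

A: The forecaster reasoned that the positive charge on C1 would already be developing at the saddle point. It thought that an oxygen lone pair on that very carbon should stabilise the charge alongside the nitrogen. The forecaster assumed that part of this help would be spent on the reactant, and that the nitrogen would reduce what was left to add. It still expected the hydroxy member to have the clearly lower barrier.

B: The convention, please.

A: For the energies, what follows is electronic energy at ωB97M-V/def2-TZVP on geometries from B3LYP-D3(BJ)/def2-SVP in the gas phase wherever nothing else is named, with each barrier counted from the minimum at the reactant end of the path. On the order of the two members, the blind forecast that the hydroxy member would have the lower barrier holds: the barrier in electronic energy above the minimum at the reactant end of the path at ωB97M-V/def2-TZVP//B3LYP-D3(BJ)/def2-SVP in the gas phase for the hydroxy member, 80.2 kcal/mol, is lower than that for the hydrogen member, 81.8 kcal/mol.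

B: How wide is the gap?

A: In the calculation the barrier in electronic energy above the minimum at the reactant end of the path at ωB97M-V/def2-TZVP//B3LYP-D3(BJ)/def2-SVP in the gas phase of the hydroxy member lies 1.6 kcal/mol below that of the hydrogen member. The blind forecast of 6.0 kcal/mol for the gap by which the hydroxy member would lie below the other, both barriers taken in electronic energy above the minimum at the reactant end of the path at ωB97M-V/def2-TZVP//B3LYP-D3(BJ)/def2-SVP in the gas phase, came out 4.4 kcal/mol too large.

B: Where does each step end?

A: At the product minima, the reaction energy in electronic energy between the minima at the two ends of the path at ωB97M-V/def2-TZVP//B3LYP-D3(BJ)/def2-SVP in the gas phase for the hydroxy member, 66.2 kcal/mol, is lower than that for the hydrogen member, 74.3 kcal/mol.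

B: Now the saddle points. How are the bonds counted?

A: For that, bond orders are Wiberg bond orders in the IAO basis, at B3LYP-D3(BJ)/def2-SVP. As for position, the transition state is late in both members. Set side by side, the mean share of their change in bond order that the two forming and breaking bonds have made at the transition state of the hydroxy member, 62%, is smaller than that at the transition state of the hydrogen member, 69%.

B: What of the bond to C4, the atom beside the changed group?

A: Here the two members are about the same in the C4-H7 distance and the synchronicity, all at the transition state.

B: And the breaking bond?

A: The optimised structures differ there: C7-H7 at the transition state of the hydroxy member, 1.40 Å, is shorter than that bond at the transition state of the hydrogen member, 1.46 Å.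

B: Does the C7-H7 distance go along with the barrier here?

A: In this pair the lower barrier in electronic energy above the minimum at the reactant end of the path at ωB97M-V/def2-TZVP//B3LYP-D3(BJ)/def2-SVP in the gas phase goes with the shorter C7-H7 distance at the transition state.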